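The methyl member: `Clc1ccc([N:5]=[N+:6]=[N-:3])cc1.C[CH:8]=[CH2:9]>>C[C@H:8]1[N:5](c2ccc(Cl)cc2)[N:6]=[N:3][CH2:9]1`

The trifluoroacetyl member: `Clc1ccc([N:5]=[N+:6]=[N-:3])cc1.O=C(C(F)(F)F)[CH:8]=[CH2:9]>>O=C(C(F)(F)F)[C@@H:8]1[N:5](c2ccc(Cl)cc2)[N:6]=[N:3][CH2:9]1`

Taken from left to right as drawn, each of the two reactions is a 1,3-dipolar cycloaddition of an azide to an alkene.

The one change between the two structures is the group on C8: the methyl member has a methyl group there, the trifluoroacetyl member a trifluoroacetyl group. On the left-hand side of each reaction stand two molecules. One is shared by both members: an azide, with the chain N5, N6, N3 attached at N5 to a benzene ring that has a chlorine on the opposite ring carbon. That chain carries a positive formal charge on N6 and a negative one on N3. The other molecule is an alkene with its double bond between C8 and C9, C9 being a methylene end. On the right-hand side of each reaction stands one molecule with a ring of five atoms: C8, N5, N6, N3 and C9, in that order round it. The right-hand side has two bonds that the left-hand side has not: N5-C8 and N3-C9. No bond between two atoms is gone. C8-C9 drops to a single bond, N5-N6 drops to a single bond, and the formal charges on N6 and N3 are gone. The changed group sits directly on C8, one of the atoms whose bonds change, on both sides of each reaction: on an alkene carbon on the left, and on the right on a ring carbon bonded to N5. In the trifluoroacetyl member the carbonyl carbon is the atom attached to C8, and the three fluorines stand on the next carbon along.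

The structures of reactants and products were optimised once, at B3LYP-D3(BJ)/def2-SVP, and both levels use them; which member has the lower, that is the more negative, reaction energy is said only for differences above 1.0 kcal/mol; right-hand side less left-hand side, taken between the separate, relaxed molecules of the two sides: that is either member's reaction energy; the reaction energies compared are electronic ones, for the gas phase.

The methyl member's reaction energy at M06-2X/def2-TZVP amounts to -28.6 kcal/mol, the trifluoroacetyl member's to -23.4 kcal/mol: the methyl member is lower in reaction energy by 5.2 kcal/mol.

For the reaction energy at ωB97M-V/def2-TZVP the calculation returns -31.3 kcal/mol for the methyl member and -26.7 kcal/mol for the trifluoroacetyl member, so that the methyl member lies 4.6 kcal/mol lower.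

On paper, the trifluoroacetyl member's reaction forwards and the methyl member's backwards add up to an exchange, whose energy is the trifluoroacetyl member's reaction energy less the methyl member's.

The step from M06-2X/def2-TZVP to ωB97M-V/def2-TZVP changes the reaction energy of the methyl member by -2.7 kcal/mol and that of the trifluoroacetyl member by -3.3 kcal/mol; the difference was +5.2 kcal/mol and becomes +4.6 kcal/mol: a change of 0.6 kcal/mol.

Within the class (837 counted pairs from 758 reactions), 0.2 kcal/mol is the median size of a difference's change, 3.3 kcal/mol that of a reaction energy's shift; in eight pairs out of ten the change is 0.4 kcal/mol or less; ranking is possible at M06-2X/def2-TZVP for 538 pairs: at ωB97M-V/def2-TZVP the ranking comes out the same in 514, opposite in none, too close to call in 24; the pairs counted for the class include this pair.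

For a pair of the class that was not counted, estimate the difference at ωB97M-V/def2-TZVP by the one at M06-2X/def2-TZVP; eight times out of ten the two lie within 0.4 kcal/mol; in 514 of the 538 ranked pairs the lower member stays the same; for a single reaction energy the median shift is 3.3 kcal/mol: at least twice a difference's 0.2 kcal/mol; agreement between the two settings is counted; the accuracy of either level is a separate matter.

In this pair the difference changes by 0.6 kcal/mol, outside the rule's 0.4 kcal/mol; at M06-2X/def2-TZVP as at ωB97M-V/def2-TZVP, the lower reaction energy belongs to the methyl member.

How often such an estimate holds was counted on some computed cases of the class; for further cases it may hold less often.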